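Which ring of atoms carries the change, and what has to be known about it? Take the reaction as drawn: `CC(=O)[C:2]#[N+:9][N-:8]C.C[C:1]#[C:7]CO>>CC(=O)[c:2]1[n:9][n:8](C)[c:7](CO)[c:1]1C`. At the saddle point the reacting atoms C2, N9, N8, C7 and C1 form a ring of five atoms. As drawn, from left to right, this step is a 1,3-dipolar cycloaddition of a nitrile imine to an alkyne.

The partners can be read off the drawing. In `C[N-:8][N+:9]#[C:2]C(C)=O`, C2 carries the acetyl group, N9 stands between C2 and N8, and N8 carries the methyl group. In `C[C:1]#[C:7]CO`, C1 carries a methyl group and C7 the hydroxymethyl group, with a triple bond between them. Two bonds form: C2-C1 and N8-C7.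

So far this is only the drawing. What has to be known next is a height: what does the saddle point cost, and how far does that number differ from one level to another? The saddle point and the minima on both sides were optimised at B3LYP-D3(BJ)/def2-SVP. Every other level is a single point on those geometries. Unless something else is named, barriers are counted from the separated molecules and given in electronic energy, in the gas phase, at B3LYP-D3(BJ)/def2-SVP.

Ahead of any barrier, a sceptic asks what a change of level does. What does going to ωB97X-D/6-311+G(d,p) do? Set against B3LYP-D3(BJ)/def2-SVP, ωB97X-D/6-311+G(d,p)//B3LYP-D3(BJ)/def2-SVP raises the barrier, counted from the separated molecules, by 4.7 kcal/mol; both barriers are in electronic energy in the gas phase. And going to ωB97X-D/def2-TZVP? Set against B3LYP-D3(BJ)/def2-SVP, ωB97X-D/def2-TZVP//B3LYP-D3(BJ)/def2-SVP raises the barrier, counted from the separated molecules, by 6.5 kcal/mol; both barriers are in electronic energy in the gas phase.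

With the shifts known, the barriers themselves remain to be asked for. How high is the saddle point at each level? On the geometries optimised at B3LYP-D3(BJ)/def2-SVP, the saddle point's and those of the minima on both sides, the barrier in electronic energy above the separated molecules in the gas phase comes to 3.7 kcal/mol at B3LYP-D3(BJ)/def2-SVP, 8.4 kcal/mol at ωB97X-D/6-311+G(d,p) and 10.2 kcal/mol at ωB97X-D/def2-TZVP.

One question remains: what lies between the two ends of the path? The product `CC(=O)c1nn(C)c(CO)c1C` has a ring of five atoms, closed by the two new bonds. For the step as a whole, the calculation gives a reaction energy of -114.8 kcal/mol at B3LYP-D3(BJ)/def2-SVP in the gas phase, in electronic energy, between the separate, relaxed molecules of the two sides. A sceptic asks for the same quantity once more, and the step shows a reaction energy of -115.6 kcal/mol at ωB97X-D/6-311+G(d,p)//B3LYP-D3(BJ)/def2-SVP in the gas phase, in electronic energy, between the separate, relaxed molecules of the two sides. Asked a third time, the step shows a reaction energy of -113.5 kcal/mol at ωB97X-D/def2-TZVP//B3LYP-D3(BJ)/def2-SVP in the gas phase, in electronic energy, between the separate, relaxed molecules of the two sides.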